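Problem as set. The amide `N#C[C@H](N)C(N)=O` rearranges to `N#CO/C(N)=C/N`; with labels the step is `N#[C:9][C@H:8](N)[C:1](N)=[O:2]>>N#[C:9][O:2]/[C:1](N)=[CH:8]/N`. How high is the barrier, and where between the two sides does the transition state stand? On the convention: energies are given in electronic energy at B3LYP-D3/TZVP in the gas phase, unless something else is named, and a barrier is counted from the reactant as the data set optimised it on its own. The energies are the RGD1 data set's own, at B3LYP-D3/TZVP; the set assigned the saddle point to this reaction with a trained classifier and reports no path followed from it at a DFT level; bond orders and charges are ours, at B3LYP-D3(BJ)/def2-SVP on the data set's geometries.

Solution. I read the drawn structures before anything else. In the reactant C8 carries the cyano carbon C9, an amino group and the amide carbon C1. C1 carries a second amino group and is double-bonded to O2. In the product the cyano group sits on O2, and C8 and C9 are no longer bonded. So C9-O2 forms and C8-C9 breaks. Within the three-atom unit underneath, C8-C1 rises to a double bond and C1-O2 drops to a single bond. Nothing is lost and nothing is added: one molecule on each side. The reacting atoms C8, C9, O2 and C1 close a ring of four atoms at the saddle point.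

Next question: what kind of saddle point is this? The forecaster reasoned that the amino group on C8 would push electron density into C8 as the cyano group departs. It reasoned that the amide amino group would push density toward O2, so that O2 should be nucleophilic enough to capture C9. The forecaster judged cyanide a reasonably good leaving group, so it expected an ionic migration with both changing bonds long. It expected the breaking bond to be somewhat longer than the forming one, because the leaving cyanide was thought to be further along than the new carbon-oxygen bond.

For the geometry of the four-membered ring the calculation gives lengths of 1.50 Å for C9-O2 and 1.97 Å for C8-C9 at the transition state. On the forming bond: the forecast of 2.00 Å for C9-O2 is 0.50 Å longer than the calculated value. On the breaking bond: the forecast of 2.15 Å for C8-C9 is 0.18 Å longer than the calculated value.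

For the electronic side I need a convention: bond orders are Wiberg bond orders in the IAO basis and charges are IAO charges, at B3LYP-D3(BJ)/def2-SVP on the data set's geometries. The calculation gives a bond order of 0.77 for C9-O2 at the transition state and a bond order of 0.43 for C8-C9. The two bonds of the underlying unit show a bond order of 1.20 for C8-C1 and a bond order of 1.18 for C1-O2. On how ionic the picture is, the calculation gives a charge of 0.18 e on C9, a charge of -0.20 e on C8 and a charge of -0.32 e on O2. With C9 positive and C8 negative, these charges do not bear out the guess of an ionic migration with cyanide as the leaving group. On how far the bond changes stand: on average the two forming and breaking bonds stand at 64% of their change in bond order. On the position: the transition state is late.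

Now the height. The forecaster expected a heavy penalty for a four-centre shift with charge separation and no medium around it. It also expected the product to be less stable than the reactant, because a cyanate ester would replace a stable amide carbonyl. The calculation gives a barrier of 79.0 kcal/mol in electronic energy at B3LYP-D3/TZVP in the gas phase (above the reactant as the data set optimised it on its own). On the barrier: the blind forecast of 48.0 kcal/mol for the barrier in electronic energy at B3LYP-D3/TZVP in the gas phase (above the reactant as the data set optimised it on its own) lies 31.0 kcal/mol under the calculated value. Between the two sides the calculation gives a reaction energy in electronic energy at B3LYP-D3/TZVP in the gas phase (between the molecules of the two sides, each as the data set optimised it on its own) that comes to 37.5 kcal/mol. For the way back it gives a reverse barrier of 41.4 kcal/mol in electronic energy at B3LYP-D3/TZVP in the gas phase (above the product as the data set optimised it on its own).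

Answer: a barrier of 79.0 kcal/mol in electronic energy at B3LYP-D3/TZVP in the gas phase (above the reactant as the data set optimised it on its own); a late transition state.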